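`Br[C:1]([CH:2]=[CH2:7])=[CH2:8].CC(=O)/[CH:9]=[CH:6]/Cl`

Bonds to be made: C7-C9 forms and C8-C6 forms. These are the only two new bonds, and nothing is broken outright. Inside the bromodiene `Br[C:1]([CH:2]=[CH2:7])=[CH2:8]`, C7-C2 drops to a single bond and C1-C8 drops to a single bond, while C2-C1 rises to a double bond. In the chloroenone `CC(=O)/[CH:9]=[CH:6]/Cl`, C9-C6 drops to a single bond. Whole step, for reference: `Br[C:1]([CH:2]=[CH2:7])=[CH2:8].CC(=O)/[CH:9]=[CH:6]/Cl>>CC(=O)[C@H:9]1[CH2:7][CH:2]=[C:1](Br)[CH2:8][C@@H:6]1Cl`.

Reading the labels: C1 carries the bromine, C6 carries the chlorine, C9 carries the acetyl group. C7 and C8 are the two methylene ends of the four-carbon chain. C7 joins C9 and C8 joins C6, so the product `CC(=O)[C@H]1CC=C(Br)C[C@@H]1Cl` is a cyclohexene with bromine on the ring double bond and with the chlorine and acetyl carbons as neighbours.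

At the saddle point the reacting atoms form a ring of six atoms; the arrangement is exo, with the four-carbon partner s-cis. The saddle point and the minima on both sides were optimised at B3LYP-D3(BJ)/def2-SVP in the gas phase. Every other level in these notes is a single point on those structures.

Questions for myself. How high is the barrier? How far does that number depend on the level named next to it? And what does each change of level do to it?

Convention before any number: energies are given in electronic energy at B3LYP-D3(BJ)/def2-SVP in the gas phase, unless something else is named, and a barrier is counted from the separated molecules.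

Shifts come ahead of the absolute values. Keeping the method and swapping only the basis set: in electronic energy in the gas phase, the change from B3LYP-D3(BJ)/def2-SVP to B3LYP-D3(BJ)/def2-TZVP//B3LYP-D3(BJ)/def2-SVP raises the barrier, counted from the separated molecules, by 3.8 kcal/mol. Keeping the basis set of the geometry and swapping the method: in electronic energy in the gas phase, the change from B3LYP-D3(BJ)/def2-SVP to ωB97X-D/def2-SVP//B3LYP-D3(BJ)/def2-SVP raises the barrier, counted from the separated molecules, by 4.8 kcal/mol.

Now the barriers themselves, in the same order of levels: the barrier in electronic energy above the separated molecules in the gas phase, always with the saddle point and the minima on both sides as optimised at B3LYP-D3(BJ)/def2-SVP, comes to 10.8 kcal/mol at B3LYP-D3(BJ)/def2-SVP, 14.6 kcal/mol at B3LYP-D3(BJ)/def2-TZVP and 15.6 kcal/mol at ωB97X-D/def2-SVP.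

Reaction energies get their own paragraph, again in that order. For the geometry's own level the calculation gives a -48.2 kcal/mol reaction energy in electronic energy between the separate, relaxed molecules of the two sides at B3LYP-D3(BJ)/def2-SVP in the gas phase. With the other basis set it is a -40.6 kcal/mol reaction energy in electronic energy between the separate, relaxed molecules of the two sides at B3LYP-D3(BJ)/def2-TZVP//B3LYP-D3(BJ)/def2-SVP in the gas phase. The remaining single point yields a -55.2 kcal/mol reaction energy in electronic energy between the separate, relaxed molecules of the two sides at ωB97X-D/def2-SVP//B3LYP-D3(BJ)/def2-SVP in the gas phase.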